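How far does the barrier of this ring closure differ from one surrounding to another?

Let us read the groups off the drawing, and take the whole reaction as written: `N#C[C:9]#[N+:3][O-:1].CC[C:8](C(=O)OC)=[CH2:7]>>CC[C@:8]1(C(=O)OC)[O:1][N:3]=[C:9](C#N)[CH2:7]1`. Two molecules stand on the left. In `N#C[C:9]#[N+:3][O-:1]`, C9 carries a cyano group and is triply bonded to N3. N3 bears a formal positive charge and is bonded to O1, which bears a formal negative charge. The reacting unit therefore has C9 at one end and O1 at the other, with N3 between them. In `[CH2:7]=[C:8](CC)C(=O)OC`, C7 is a methylene end, with two hydrogens and no other group beside its double bond to C8. C8 carries two substituents, an ethyl group and a methyl ester group, the ester joined through its carbonyl carbon. So the cyano group sits directly on C9, both the ethyl and the ester group sit directly on C8, and C7 bears hydrogens alone.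

Now look at the right-hand side, `CC[C@@:8]1(C(=O)OC)[CH2:7][C:9](C#N)=[N:3][O:1]1`. Walk round its ring: O1, N3, C9, C7, C8, and back to O1. That makes a ring of five atoms, with the oxygen and the nitrogen as neighbours. C9-C7 forms, joining the carbon with the cyano group to the methylene end. O1-C8 forms, joining the oxygen to the carbon with the ethyl and ester groups. C7-C8 drops to a single bond, and C9-N3 drops from a triple to a double bond. The formal charges on N3 and O1 are gone from the drawing, and C8 now carries four different groups. All of this belongs to one step, and at its transition state the reacting atoms form a ring of five atoms, with the ester carbonyl group s-cis to the reacting C7-C8 double bond.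

Energies are electronic, at B3LYP-D3(BJ)/def2-SVP; the barrier is counted from the complex of the two partners; each number in a solvent rests on single points at the gas-phase geometries and is set against the gas phase; 0.5 kcal/mol or less counts as about the same. The calculation finds a barrier of 13.2 kcal/mol in the gas phase for this step. Acetonitrile lowers the barrier by 1.5 kcal/mol in the conductor-like model and lowers it by 1.9 kcal/mol in SMD. Toluene lowers the barrier by 0.8 kcal/mol in the conductor-like model and lowers it by 0.8 kcal/mol in SMD. Of the two solvents in the conductor-like model, acetonitrile gives the lower barrier, by 0.7 kcal/mol. Charges are IAO charges. The labelled atoms are O1, N3 and C9 of the cyano-bearing molecule and C7 and C8 of the ester, and at them C9-C7 and O1-C8 form, C7-C8 drops to a single bond and C9-N3 drops to a double bond. The labelled atoms bear 0.14 e less charge, whatever its sign, at the transition state than at the reactant end of the path. In every 100 steps computed alike whose labelled atoms bear over 0.10 e less charge, signs aside, at the transition state, acetonitrile in the conductor-like model lowers the barrier in 31, raises it in 33 and leaves it about the same in 36: this step belongs to the 31 with the lower barrier; in SMD acetonitrile lowers this step's barrier.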